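`C[c:11]1[n:1][n:7][cH:10][n:2][n:6]1.CC(C)(C)[C:9]#[CH:4]`

One group is changed and nothing else: the group on C9 is tert-butyl in one member and dimethoxyboryl in the other. The tert-butyl member is drawn as `C[c:11]1[n:1][n:7][cH:10][n:2][n:6]1.CC(C)(C)[C:9]#[CH:4]>>CC(C)(C)[C:9]1=[CH:4][C@@:11]2(C)[N:1]=[N:7][C@@H:10]1[N:2]=[N:6]2`. The dimethoxyboryl member takes the same ring, `C[c:11]1[n:1][n:7][cH:10][n:2][n:6]1`, with `[CH:4]#[C:9]B(OC)OC` as its partner. Before any claim is made, look at where the group stands. C9 is one end of the triple bond, and C10-C9 forms on it in this step. C11-C4 forms at the other end, on C4, which carries only a hydrogen, and C4-C9 drops to a double bond. The change therefore sits directly on an atom that gains a bond.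

Three things have to be known. Does the change touch the barrier at all, and in which direction? Does it touch only the bond at its own atom, or C11-C4 as well? Does the charge shift on C9 alone, or on C4 too?

An energy needs a convention, and here the level is ωB97M-V/def2-TZVP//B3LYP-D3(BJ)/def2-SVP in the gas phase, energies are told in electronic energy and a barrier is measured from the separated molecules, save where something else is named. In the calculation, going from the tert-butyl member to the dimethoxyboryl member lowers the barrier in electronic energy above the separated molecules at ωB97M-V/def2-TZVP//B3LYP-D3(BJ)/def2-SVP in the gas phase by 1.8 kcal/mol, from 17.5 kcal/mol to 15.7 kcal/mol. And at the level used for the geometries? There the calculation has it that the barrier in electronic energy above the separated molecules at B3LYP-D3(BJ)/def2-SVP in the gas phase for the dimethoxyboryl member, 11.1 kcal/mol, is lower than that for the tert-butyl member, 13.6 kcal/mol.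

A barrier is one number; the transition state behind it has to be looked at in each member. For that, bond orders are Wiberg bond orders in the IAO basis and charges are IAO charges, at B3LYP-D3(BJ)/def2-SVP. How far along the path does each member stand? The optimised structures answer: the transition state is early in both members. Has C10-C9, the bond at the changed atom, come as far as C11-C4 in the tert-butyl member? Computed, C11-C4 and C10-C9 are about equally far along at the transition state of the tert-butyl member. Does the change in group alter those bonds? Set side by side, the two members are about the same in the share of its change in bond order that C11-C4 has made, the share of its change in bond order that C10-C9 has made, the charge on C11 and the charge on C10, all at the transition state.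

Where does each step end? The tert-butyl member arrives at `CC(C)(C)C1=C[C@]2(C)N=N[C@H]1N=N2`, the dimethoxyboryl member at `COB(OC)C1=C[C@]2(C)N=N[C@H]1N=N2`. For these two ends, the reaction energy in electronic energy between the separate, relaxed molecules of the two sides at ωB97M-V/def2-TZVP//B3LYP-D3(BJ)/def2-SVP in the gas phase for the tert-butyl member, -40.3 kcal/mol, is lower than that for the dimethoxyboryl member, -36.0 kcal/mol.

Now the two atoms of the old triple bond. What charge sits on C9, the atom that carries the changed group? At that atom, the charge on C9 at the transition state of the dimethoxyboryl member, -0.11 e, is more negative than that at the transition state of the tert-butyl member, 0.01 e. And on C4, its neighbour, which carries only a hydrogen? There the charge on C4 at the transition state of the tert-butyl member, -0.21 e, is more negative than that at the transition state of the dimethoxyboryl member, -0.17 e. Does the charge on C4 go along with the barrier here?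

In this pair the lower barrier in electronic energy above the separated molecules at ωB97M-V/def2-TZVP//B3LYP-D3(BJ)/def2-SVP in the gas phase goes with the less negative charge on C4 at the transition state.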